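`Cl[c:8]1o[cH:2][cH:9][cH:6]1.O=C[C:4](F)=[CH2:3]`

Look with me at the ring of six reacting atoms: C8, C6, C9 and C2 from `Cl[c:8]1o[cH:2][cH:9][cH:6]1`, then C3 and C4 from `O=C[C:4](F)=[CH2:3]`. What happens around it? C8-C4 forms and C2-C3 forms. C8-C6 drops to a single bond, C9-C2 drops to a single bond, and C4-C3 drops to a single bond. C6-C9 rises to a double bond. You can read the rest off the drawing: C8 carries the chlorine, C4 carries the fluorine and the aldehyde group, and the oxygen of the five-membered ring ends up as a bridge between C8 and C2 in `O=C[C@]1(F)C[C@H]2C=C[C@]1(Cl)O2`. The saddle point is the exo one, with the aldehyde's carbonyl group s-cis to the reacting C4-C3 double bond.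

Now you ask me: how high is the barrier? Before I reply, you have to ask two things back. Counted from where? And with which method on these geometries? Let us fix a convention: the level is ωB97M-V/def2-TZVP//B3LYP-D3(BJ)/def2-SVP in the gas phase and the energies are given in electronic energy, unless something else is named; a barrier is counted from the separated molecules.

With that settled, the calculation finds a barrier in electronic energy above the separated molecules at ωB97M-V/def2-TZVP//B3LYP-D3(BJ)/def2-SVP in the gas phase that comes to 19.6 kcal/mol.

What if the two partners meet and form a complex on the way to the saddle point? Then that complex is a starting point of its own, and the same saddle point has a barrier in electronic energy above the complex of the two partners at ωB97M-V/def2-TZVP//B3LYP-D3(BJ)/def2-SVP in the gas phase that comes to 23.8 kcal/mol. Both figures describe one and the same structure.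

How far apart do the two zeros lie with the method that produced the geometries? There, counted from the complex of the two partners the barrier in electronic energy at B3LYP-D3(BJ)/def2-SVP in the gas phase is 6.3 kcal/mol higher than counted from the separated molecules. The depth of the complex is no sharp number here: in a double-zeta basis close partners borrow each other's basis functions, and that lowers both the complex and the transition state by a few kcal/mol against the separated molecules.

Next, the method. You keep every structure frozen and only change the way the energy is evaluated. Set side by side: keeping the structures of the saddle point and of the minima on both sides as B3LYP-D3(BJ)/def2-SVP gave them, the barrier in electronic energy above the separated molecules in the gas phase is 13.1 kcal/mol at B3LYP-D3(BJ)/def2-SVP, 19.1 kcal/mol at M06-2X/def2-TZVP, 18.6 kcal/mol at ωB97X-D/6-311+G(d,p) and 19.6 kcal/mol at ωB97M-V/def2-TZVP.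

How does each of two of these stand against the geometry's own method? For one, going from B3LYP-D3(BJ)/def2-SVP to M06-2X/def2-TZVP//B3LYP-D3(BJ)/def2-SVP, in electronic energy in the gas phase, raises the barrier, counted from the separated molecules, by 6.0 kcal/mol. For the other, going from B3LYP-D3(BJ)/def2-SVP to ωB97X-D/6-311+G(d,p)//B3LYP-D3(BJ)/def2-SVP, in electronic energy in the gas phase, raises the barrier, counted from the separated molecules, by 5.5 kcal/mol.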